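Look at the board with me: `CCOC(=O)[C@@:7]1(C)[CH:2]=[CH:6][CH2:4][S:8]1(=O)=O>>CCOC(=O)/[C:7](C)=[CH:2]\[CH:6]=[CH2:4].O=[S:8]=O`. Which groups sit on the reacting atoms? C7 holds a methyl group and an ester group, and it is bonded to S8. S8 carries two oxygens, and the methylene C4 is its other ring neighbour. C2 and C6 share the double bond of the ring. Five atoms make up that ring.

What has to change? The C7-S8 bond breaks and the C4-S8 bond breaks in the same step. C7-C2 rises to a double bond, C6-C4 rises to a double bond, and C2-C6 drops to a single bond. The step drawn here, read from left to right, is a cheletropic loss of sulfur dioxide from a 3-sulfolene to a diene.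

From the structures alone, how hard should this be? The forecaster reasoned that the barrier would come mainly from stretching two fairly weak carbon-sulfur bonds. The forecaster judged the C7-S8 bond to be somewhat weakened at this quaternary carbon. It reasoned that the ester group should stabilise radical-like character at C7 as that bond lengthened. The forecaster concluded that this ring should lose sulfur dioxide more easily than the unsubstituted ring. The forecaster expected the whole step to be uphill in electronic energy, and it reasoned that new conjugation between the diene and the ester group should pull that figure down.

So how high is the climb? Fix your terms first: unless something else is named, an energy here is an electronic energy at ωB97M-V/def2-TZVP on geometries from B3LYP-D3(BJ)/def2-SVP in the gas phase, and a barrier is counted from the reactant at its lowest located minimum. On those terms, the calculation arrives at a barrier in electronic energy above the reactant at its lowest located minimum at ωB97M-V/def2-TZVP//B3LYP-D3(BJ)/def2-SVP in the gas phase that comes to 33.5 kcal/mol. As for the height of the climb, the blind forecast of 31.0 kcal/mol for the barrier in electronic energy above the reactant at its lowest located minimum at ωB97M-V/def2-TZVP//B3LYP-D3(BJ)/def2-SVP in the gas phase came out 2.5 kcal/mol too low.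

Is there a second place to start counting? Yes: the path has a reactant end of its own. Counting from there, you get a barrier in electronic energy above the minimum at the reactant end of the path at ωB97M-V/def2-TZVP//B3LYP-D3(BJ)/def2-SVP in the gas phase that comes to 33.1 kcal/mol.

What happens if you keep the geometries and change the method? With the saddle point and the minima on both sides kept as optimised at B3LYP-D3(BJ)/def2-SVP, the barrier in electronic energy above the reactant at its lowest located minimum in the gas phase comes to 19.0 kcal/mol at B3LYP-D3(BJ)/def2-SVP, 26.9 kcal/mol at PBE0-D3(BJ)/def2-SVP, 30.6 kcal/mol at PBE0-D3(BJ)/def2-TZVP, 32.5 kcal/mol at ωB97X-D/def2-TZVP and 33.5 kcal/mol at ωB97M-V/def2-TZVP. Now take the shifts one at a time. Set against B3LYP-D3(BJ)/def2-SVP, PBE0-D3(BJ)/def2-SVP//B3LYP-D3(BJ)/def2-SVP raises the barrier, counted from the reactant at its lowest located minimum, by 7.9 kcal/mol, both in electronic energy in the gas phase. Next, set against B3LYP-D3(BJ)/def2-SVP, PBE0-D3(BJ)/def2-TZVP//B3LYP-D3(BJ)/def2-SVP raises the barrier, counted from the reactant at its lowest located minimum, by 11.6 kcal/mol, both in electronic energy in the gas phase. Then, set against B3LYP-D3(BJ)/def2-SVP, ωB97X-D/def2-TZVP//B3LYP-D3(BJ)/def2-SVP raises the barrier, counted from the reactant at its lowest located minimum, by 13.5 kcal/mol, both in electronic energy in the gas phase.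

And the surroundings? Going from the gas phase to a conductor-like polarizable continuum model of acetonitrile at B3LYP-D3(BJ)/def2-SVP, in electronic energy, raises the barrier, counted from the reactant at its lowest located minimum, by 1.8 kcal/mol, and going from the gas phase to the SMD (solvation model based on density) continuum model of acetonitrile at B3LYP-D3(BJ)/def2-SVP, in electronic energy, raises the barrier, counted from the reactant at its lowest located minimum, by 1.7 kcal/mol. Now for the second solvent: going from the gas phase to a conductor-like polarizable continuum model of toluene at B3LYP-D3(BJ)/def2-SVP, in electronic energy, moves the barrier, counted from the reactant at its lowest located minimum, by 1.0 kcal/mol, which counts as about the same, and going from the gas phase to the SMD (solvation model based on density) continuum model of toluene at B3LYP-D3(BJ)/def2-SVP, in electronic energy, moves the barrier, counted from the reactant at its lowest located minimum, by 0.7 kcal/mol, which counts as about the same.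

Where does the step lead? The path ends with a reaction energy of 13.7 kcal/mol in electronic energy between the minima at the two ends of the path at ωB97M-V/def2-TZVP//B3LYP-D3(BJ)/def2-SVP in the gas phase. The same path also carries a reaction energy of 1.1 kcal/mol in electronic energy between the minima at the two ends of the path at B3LYP-D3(BJ)/def2-SVP in the gas phase. Next comes a reaction energy of 14.6 kcal/mol in electronic energy between the separate, relaxed molecules of the two sides at ωB97M-V/def2-TZVP//B3LYP-D3(BJ)/def2-SVP in the gas phase. The blind forecast of 12.0 kcal/mol for the reaction energy in electronic energy between the separate, relaxed molecules of the two sides at ωB97M-V/def2-TZVP//B3LYP-D3(BJ)/def2-SVP in the gas phase came out 2.6 kcal/mol too low.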